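The forecaster's first thought on seeing the structures went to the ring, and to how easily it would open. The step is `C[C:2]1=[C:7](C2CCC2)[CH2:6][O:9][S@:1](=O)[CH2:4]1>>C[C:2]([C:7](C1CCC1)=[CH2:6])=[CH2:4].O=[S:1]=[O:9]`. The step drawn here, read from left to right, is a retro-hetero-Diels-Alder loss of sulfur dioxide from a sultine to a diene. What can be read off the drawing before anything is computed? The ring of the reactant holds six atoms: S1, C4, C2, C7, C6 and O9. C2 bears the methyl group and C7 the cyclobutyl group. C4-S1 and C6-O9 must break, C2-C7 drops to a single bond, and C4-C2 and C7-C6 rise to double bonds. O9-S1 gains double-bond character.

The forecaster reasoned that a sulfinate ester ring should be thermally fragile. It thought that the methyl and cyclobutyl groups should stabilise the emerging diene by weak donation. From these two thoughts a single figure for the barrier was expected. The forecaster reasoned that the long and soft carbon-sulfur bond should stretch further in absolute terms at the transition state. It expected the developing sulfur-oxygen double bond to aid cleavage of the carbon-oxygen bond, and it guessed a distance for each. The forecaster reasoned that the energy change of the fragmentation should be modest, and that the transition state should sit near the middle of the path.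

What has to be known next is how high the climb is, and on what terms it is counted. The level is ωB97M-V/def2-TZVP//B3LYP-D3(BJ)/def2-SVP in the gas phase, the energies are given in electronic energy and a barrier is counted from the reactant at its lowest located minimum, unless something else is named. The transition state computed for this step is the exo one; the endo one lies lower in energy. Does the height depend on the method chosen? Level after level on the same structures (the saddle point and the minima on both sides, from B3LYP-D3(BJ)/def2-SVP), the barrier in electronic energy above the reactant at its lowest located minimum in the gas phase reads 20.3 kcal/mol at B3LYP-D3(BJ)/def2-SVP, 19.8 kcal/mol at B3LYP/6-31G(d), 22.4 kcal/mol at PBE0-D3(BJ)/def2-TZVP, 26.2 kcal/mol at ωB97X-D/6-311+G(d,p) and 25.8 kcal/mol at ωB97M-V/def2-TZVP. The blind forecast of 23.0 kcal/mol for the barrier in electronic energy above the reactant at its lowest located minimum at ωB97M-V/def2-TZVP//B3LYP-D3(BJ)/def2-SVP in the gas phase proved 2.8 kcal/mol too low.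

What does the fragmentation cost overall? The calculation sets a reaction energy of 8.6 kcal/mol at ωB97M-V/def2-TZVP//B3LYP-D3(BJ)/def2-SVP in the gas phase, in electronic energy, between the separate, relaxed molecules of the two sides against that climb. Does a surrounding medium shift the height? Going from the gas phase to the SMD (solvation model based on density) continuum model of acetonitrile at B3LYP-D3(BJ)/def2-SVP, in electronic energy, moves the barrier, counted from the reactant at its lowest located minimum, by 0.1 kcal/mol: the two values count as about the same.

Is there a genuine saddle point between the two sides, and what moves there? The optimised structure has a single imaginary frequency of 377i cm-1. C4-S1 makes up 24% of the stretching of the two breaking bonds in the imaginary mode, and C6-O9 makes up 76% of the stretching of the two breaking bonds in the imaginary mode.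

Now the distances, one bond at a time. The carbon-sulfur bond opens with C4-S1 at 1.89 Å at the reactant end of the path, then stands as C4-S1 at 2.28 Å at the transition state. The forecast of 2.45 Å for C4-S1 proved 0.17 Å too long. The carbon-oxygen bond needs the same two readings: C6-O9 at 1.44 Å at the reactant end of the path, then C6-O9 at 1.97 Å at the transition state. The forecast of 2.05 Å for C6-O9 proved 0.08 Å too long, which counts as a hit. The guess that the carbon-sulfur bond would stretch further did not hold: it remains the longer bond, but the carbon-oxygen bond lengthens more.

Distances alone leave open what has become of the bonding. Bond orders are Wiberg bond orders in the IAO basis and charges are IAO charges, at B3LYP-D3(BJ)/def2-SVP. What do the two breaking bonds retain at the saddle point? The bond order of C4-S1 at the transition state, 0.43, and that of C6-O9, 0.40, are about the same. And the bonds of the carbon chain? The structure there has a bond order of 1.38 for C4-C2 at the transition state, a bond order of 1.39 for C7-C6 and a bond order of 1.37 for C2-C7. On the sulfur side stands a bond order of 1.10 for O9-S1.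

Does charge move on the departing fragment? O9 carries a charge of -0.56 e on O9 at the reactant end of the path, then a charge of -0.68 e on O9 at the transition state. S1 carries a charge of 1.24 e on S1 at the reactant end of the path, then a charge of 1.24 e on S1 at the transition state.

How many stages does the path have? Along the path the bonds change in one stage. One question remains: where on that path does the saddle point stand? C4-S1 has made 53% of its change in bond order at the transition state, and C6-O9 has made 57% of its change in bond order. The two breaking bonds have made 55% of their change in bond order on average, with a synchronicity of 0.96 at the transition state. The blind forecast that the transition state would be central holds: the transition state is central.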